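`C/[CH:1]=[S+:6]/[O-:5].COC(=O)[C:4]#[C:3]C(F)(F)F`

C1-C4 and O5-C3 are the two bonds to be made in `C/[CH:1]=[S+:6]/[O-:5].COC(=O)[C:4]#[C:3]C(F)(F)F>>COC(=O)[C:4]1=[C:3](C(F)(F)F)[O:5][S:6][C@H:1]1C`, and what has to be broken is one pi bond in each reactant. As drawn, from left to right, this step is a 1,3-dipolar cycloaddition of a sulfine (a thiocarbonyl oxide) to an alkyne. This sulfine has two forms, and this step starts from the one with the larger group on carbon across from the oxygen; its barrier and reaction energy count from that form alone. The sulfine offers a three-atom chain: C1, bearing a methyl group and a hydrogen, is double-bonded to S6, and S6, with a formal positive charge, carries O5, with a formal negative charge. The second reactant has its triple bond between C4 and C3, with a methyl ester group on C4 and a trifluoromethyl group on C3. C1 of the sulfine therefore joins the ester-bearing end of the alkyne, and O5 joins the end with the trifluoromethyl group. C1-S6 drops to a single bond, and C4-C3 drops to a double bond. The product is a neutral five-membered ring of C1, C4, C3, O5 and S6, without the formal charges of the sulfine. C1 is a stereocentre in this ring, carrying the methyl group, a hydrogen, S6 and C4, and it is drawn as one configuration. Every barrier is taken from the separated molecules; the structures are the gas-phase ones throughout, and a solvent model is laid on them in single-point calculations; all barriers rest on electronic energies from B3LYP-D3(BJ)/def2-SVP. From the gas phase to a conductor-like polarizable continuum model of toluene this step's barrier goes from 2.6 kcal/mol to 3.5 kcal/mol, and the shift is +0.9 kcal/mol. Taking the 695 counted steps of the class together, the median of the shifts is +1.7 kcal/mol, and +0.9 kcal/mol to +2.3 kcal/mol is the span of eight in ten; this step, itself counted, lies at the lower edge of that span. As for a further step of this class, its barrier in the gas phase plus 1.7 kcal/mol stands for the one in the conductor-like model of toluene; the margin on that is 0.8 kcal/mol, the span's greatest distance from the median; what the margin covers is the shift's spread among the counted steps, not a model's error. On the present step 2.6 kcal/mol plus 1.7 kcal/mol comes out at 4.3 kcal/mol, and the calculation in the conductor-like model of toluene has 3.5 kcal/mol, and that leaves 0.8 kcal/mol, inside the margin; with nothing added the gap would be 0.9 kcal/mol. A basis as small as def2-SVP describes oxidised sulfur poorly. On the same geometries the more reliable ωB97M-V/def2-TZVP gives this step a gas-phase barrier of 12.7 kcal/mol.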